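Bonds to make and break in `O=C1CC[N+:2](=[CH2:5])[N-:1]1.N#CC[C:6]#[CH:7]>>N#CC[C:6]1=[CH:7][CH2:5][N:2]2CCC(=O)[N:1]21`: C5-C7 and N1-C6 are the two new bonds, and nothing is cut outright.

The step drawn here, read from left to right, is a 1,3-dipolar cycloaddition of an azomethine imine to an alkyne.

Left side, two molecules. The azomethine imine is a five-membered ring of N1, N2, two methylene carbons and a carbonyl carbon. N1 carries the formal minus charge and is bonded to the carbonyl carbon. N2 carries the formal plus charge and holds C5, a methylene end outside the ring, by a double bond. The alkyne is terminal: C7 bears one hydrogen and C6 bears a cyanomethyl group.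

Right side, one neutral bicyclic molecule: two five-membered rings sharing the nitrogen-nitrogen bond. C5-C7 joins the methylene end to the hydrogen-bearing alkyne carbon. N1-C6 joins the negatively charged nitrogen to the carbon with the cyanomethyl group. The new ring runs N1, N2, C5, C7, C6. C5-N2 drops to a single bond, and N2 has three single bonds and no formal charge. C7-C6 is triple on the left and double on the right. N1 ends up with three neighbours, N2, C6 and the carbonyl carbon, and no formal charge.

The geometries come from B3LYP-D3(BJ)/def2-SVP and stay the same at both levels; the energies are electronic, in the gas phase; each reaction energy is taken between the separate, relaxed molecules of the two sides. The reaction energy of this step is -65.4 kcal/mol at B3LYP-D3(BJ)/def2-SVP, -56.0 kcal/mol at B3LYP-D3(BJ)/def2-TZVP; the shift is +9.4 kcal/mol. Among the 448 steps counted for this class, shifts run from +8.2 kcal/mol to +10.2 kcal/mol in eight cases of ten, with a median of +9.2 kcal/mol; among those counted, this step lies inside that span. With a further step of this class in hand, add 9.2 kcal/mol to its reaction energy at B3LYP-D3(BJ)/def2-SVP to estimate the one at B3LYP-D3(BJ)/def2-TZVP, usually to within 1.0 kcal/mol, as far as that span reaches from the median; the margin tells how well the one level can stand in for the other in this class, not how accurate either is. Worked on this step, -65.4 kcal/mol plus 9.2 kcal/mol makes -56.2 kcal/mol, against -56.0 kcal/mol at B3LYP-D3(BJ)/def2-TZVP, 0.2 kcal/mol away, inside the margin; taken over unchanged, the value at B3LYP-D3(BJ)/def2-SVP would lie 9.4 kcal/mol from the one at B3LYP-D3(BJ)/def2-TZVP.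

How often such an estimate holds was counted on some computed cases of the class; for further cases it may hold less often.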